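`CCC/[C:3](=[CH:4]/[CH:6]=[CH2:5])[CH:8]=[CH2:1]>>CCC[C:3]1=[CH:8][CH2:1][CH2:5][CH:6]=[CH:4]1`

`N#Cc1cccc(/[C:3](=[CH:4]/[CH:6]=[CH2:5])[CH:8]=[CH2:1])c1>>N#Cc1cccc([C:3]2=[CH:8][CH2:1][CH2:5][CH:6]=[CH:4]2)c1`

The pair shown is made of two reactions of a single class: each time, from left to right as drawn, a 6 pi electrocyclic ring closure.

The two structures differ at one position: C3 carries a propyl chain in the propyl member and a 3-cyanophenyl ring in the 3-cyanophenyl member. The left-hand side of each reaction is an open chain of six carbon atoms in the order C5, C6, C4, C3, C8, C1, with three double bonds and a methylene group at each end. The right-hand side of each reaction is a six-membered carbon ring with two double bonds in the ring. The bond that the right-hand side has and the left-hand side lacks is C1-C5, which joins the two ends of the chain and closes the ring. C5-C6, C4-C3 and C8-C1 each drop to a single bond, and C6-C4 and C3-C8 each rise to a double bond. On both sides the changed group stands directly on C3, an atom whose bonds change, as C3 belongs to both C4-C3 and C3-C8. From C3, the atoms of the new bond lie two bonds away at C1 and three bonds away at C5. The cyano group of the 3-cyanophenyl member stands on the phenyl ring, meta to the ring carbon bonded to C3.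

Two reaction energies within 1.0 kcal/mol of each other are too close to call; otherwise the more negative one is named as the lower; right-hand side less left-hand side, taken between the reactant and the product, each at its lowest located minimum: that is either member's reaction energy; what is compared throughout is the electronic reaction energy at B3LYP-D3(BJ)/def2-SVP; in the solvent model no structure is relaxed again: reactants and products stand as optimised in the gas phase.

In the gas phase the propyl member shows a reaction energy of -18.0 kcal/mol, the 3-cyanophenyl member one of -18.8 kcal/mol; the two differ by 0.8 kcal/mol: too close to call.

For the reaction energy in a conductor-like polarizable continuum model of acetonitrile the calculation returns -17.1 kcal/mol for the propyl member and -18.2 kcal/mol for the 3-cyanophenyl member; the two differ by 1.1 kcal/mol, with the 3-cyanophenyl member the lower.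

Subtracting the propyl member's reaction energy from the 3-cyanophenyl member's gives the energy of a formal exchange: the 3-cyanophenyl member's reaction forwards, the propyl member's backwards.

Putting the conductor-like model of acetonitrile in place of the gas phase shifts the propyl member's reaction energy by +0.9 kcal/mol and the 3-cyanophenyl member's by +0.6 kcal/mol; with its sign, the difference is -0.8 kcal/mol before and -1.1 kcal/mol after the change, 0.3 kcal/mol apart.

In this class, where 108 pairs of 88 reactions are counted, this change of medium shifts a reaction energy by 0.4 kcal/mol and the difference within a pair by 0.2 kcal/mol, median sizes; in eight pairs out of ten the difference changes by at most 0.6 kcal/mol; ranking is possible in the gas phase for 81 pairs: in the conductor-like model of acetonitrile the ranking comes out the same in 73, opposite in none, too close to call in 8; the pairs counted for the class include this pair.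

Given a further pair from this class, estimate the difference in the conductor-like model of acetonitrile by the one in the gas phase; eight times out of ten the two lie within 0.6 kcal/mol; the lower member stays the lower in 73 of 81 pairs that can be ranked; single reaction energies are shifted at least twice as much, 0.4 kcal/mol against 0.2 kcal/mol in the median; the counts compare one setting with the other and give no verdict on the continuum model.

In this pair the difference changes by 0.3 kcal/mol, within the rule's 0.6 kcal/mol; no ranking can be given in the gas phase; in the conductor-like model of acetonitrile the 3-cyanophenyl member is the lower.

How often such an estimate holds was counted on some computed cases of the class; for further cases it may hold less often.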